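`C/[CH:9]=[CH:8]/[CH:6]=[CH:3]/Cl.Clc1cccc(C[CH:2]=[O:4])c1`

A chlorine sits on C3 and a methyl group on C9, the two ends of the four-carbon chain, while the aldehyde carbon C2 carries a methylene linked to a chlorinated benzene ring, all as drawn in `C/[CH:9]=[CH:8]/[CH:6]=[CH:3]/Cl.Clc1cccc(C[CH:2]=[O:4])c1>>C[C@@H:9]1[CH:8]=[CH:6][C@H:3](Cl)[C@H:2](Cc2cccc(Cl)c2)[O:4]1`.

The step drawn here, read from left to right, is a hetero-Diels-Alder reaction of a diene with a heterodienophile.

C3-C2 and C9-O4 form as new bonds. C2-O4, C3-C6 and C8-C9 each drop to a single bond, and C6-C8 rises to a double bond. The reacting atoms form a ring of six atoms at the transition state, which is endo.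

The forecaster reasoned that the chlorine on C3 would leave the diene only weakly nucleophilic. It reasoned that a simple aldehyde with no Lewis acid on O4 would be a poor partner. The forecaster expected a barrier above that of an ordinary all-carbon cycloaddition. The forecaster reasoned that trading two pi bonds for two sigma bonds should release energy; it argued that the strong carbon-oxygen pi bond would keep the release smaller than in an all-carbon case.

How high, then, is the saddle point? Its barrier can be quoted as several numbers, each correct for its own convention. Here the level is ωB97M-V/def2-TZVP//B3LYP-D3(BJ)/def2-SVP in the gas phase, energies are told in electronic energy and a barrier is measured from the separated molecules, save where something else is named. The calculation places the saddle point at a barrier of 19.1 kcal/mol above the separated molecules, in electronic energy at ωB97M-V/def2-TZVP//B3LYP-D3(BJ)/def2-SVP in the gas phase. The blind forecast of 31.0 kcal/mol for the barrier in electronic energy above the separated molecules at ωB97M-V/def2-TZVP//B3LYP-D3(BJ)/def2-SVP in the gas phase turned out 11.9 kcal/mol too high.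

Zero-point energy is the vibrational energy that a molecule retains at its lowest vibrational level. With that term the climb comes out as a barrier of 21.4 kcal/mol above the separated molecules, in electronic energy with zero-point energy at ωB97M-V/def2-TZVP//B3LYP-D3(BJ)/def2-SVP in the gas phase. One rung on stands a barrier of 20.2 kcal/mol above the separated molecules, in enthalpy at ωB97M-V/def2-TZVP//B3LYP-D3(BJ)/def2-SVP in the gas phase. The free-energy rung holds a barrier of 36.7 kcal/mol above the separated molecules, in free energy (harmonic, 1 atm) at ωB97M-V/def2-TZVP//B3LYP-D3(BJ)/def2-SVP in the gas phase. Treating the low modes separately yields a barrier of 36.9 kcal/mol above the separated molecules, in free energy (low modes after Grimme, 1 atm) at ωB97M-V/def2-TZVP//B3LYP-D3(BJ)/def2-SVP in the gas phase. The standard state is the remaining choice. For the harmonic treatment it yields a barrier of 34.8 kcal/mol above the separated molecules, in free energy (harmonic, 1 M) at ωB97M-V/def2-TZVP//B3LYP-D3(BJ)/def2-SVP in the gas phase. For the low-mode treatment it yields a barrier of 35.0 kcal/mol above the separated molecules, in free energy (low modes after Grimme, 1 M) at ωB97M-V/def2-TZVP//B3LYP-D3(BJ)/def2-SVP in the gas phase.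

The step leads on to the product, a six-membered ring containing O4. The path closes on a -18.5 kcal/mol reaction energy between the minima at the two ends of the path, in electronic energy at ωB97M-V/def2-TZVP//B3LYP-D3(BJ)/def2-SVP in the gas phase. The geometry method alone yields a -15.3 kcal/mol reaction energy between the minima at the two ends of the path, in electronic energy at B3LYP-D3(BJ)/def2-SVP in the gas phase. The two sides show a -30.4 kcal/mol reaction energy between the separate, relaxed molecules of the two sides, in electronic energy at ωB97M-V/def2-TZVP//B3LYP-D3(BJ)/def2-SVP in the gas phase. The blind forecast of -14.0 kcal/mol for the reaction energy in electronic energy between the separate, relaxed molecules of the two sides at ωB97M-V/def2-TZVP//B3LYP-D3(BJ)/def2-SVP in the gas phase turned out 16.4 kcal/mol too high.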